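`Fc1ccccc1[C:4]([CH:2]=[C:8]=[O:5])=[O:1].FC(F)(F)[CH:3]=[O:9]`

A single group separates the two reactions: the substituent on C3 of the carbonyl partner, a trifluoromethyl group in `O=CC(F)(F)F` and hydrogen in `C=O`. The other partner, `Fc1ccccc1[C:4]([CH:2]=[C:8]=[O:5])=[O:1]`, is common to both members. The trifluoromethyl member is drawn as `Fc1ccccc1[C:4]([CH:2]=[C:8]=[O:5])=[O:1].FC(F)(F)[CH:3]=[O:9]>>Fc1ccccc1[C:4]1=[CH:2][C:8](=[O:5])[O:9][C@@H:3](C(F)(F)F)[O:1]1`, the hydrogen member as `Fc1ccccc1[C:4]([CH:2]=[C:8]=[O:5])=[O:1].[CH2:3]=[O:9]>>Fc1ccccc1[C:4]1=[CH:2][C:8](=[O:5])[O:9][CH2:3][O:1]1`. Two bonds form in the same step: O1-C3, between the oxygen on C4 and the carbon that bears the varied group, and C8-O9, between the carbon that carries O5 and the oxygen of the varied partner. In the drawn structures C3-O9 drops to a single bond, O1-C4 drops to a single bond, C2-C8 drops to a single bond, and C4-C2 rises to a double bond. The varied group stands directly on C3, an atom that gains a bond, and O9 is the reacting atom next to C3. What does this one change do to the barrier? Does its mark fall on O1-C3, on C8-O9, or on both? And where does each member end?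

Energies enter here, and one convention covers them: unless something else is named, an energy here is an electronic energy at ωB97M-V/def2-TZVP on geometries from B3LYP-D3(BJ)/def2-SVP in the gas phase, and a barrier is counted from the separated molecules. In the calculation, going from the hydrogen member to the trifluoromethyl member lowers the barrier in electronic energy above the separated molecules at ωB97M-V/def2-TZVP//B3LYP-D3(BJ)/def2-SVP in the gas phase by 2.3 kcal/mol, from 4.4 kcal/mol to 2.1 kcal/mol. The place to look next is the transition state of each member. The inspection opens at the carbon that bears the group, with O1-C3. In the optimised structures, O1-C3 at the transition state of the hydrogen member, 2.16 Å, is longer than that bond at the transition state of the trifluoromethyl member, 1.97 Å. A second measure needs a definition: by bond order is meant the Wiberg bond order in the IAO basis, at B3LYP-D3(BJ)/def2-SVP. Measured this way, the share of its change in bond order that O1-C3 has made at the transition state of the hydrogen member, 17%, is smaller than that at the transition state of the trifluoromethyl member, 27%. The neighbouring oxygen comes next, with C8-O9 between O9 and the carbon that carries O5. For this bond, the two members are about the same in the C8-O9 distance and the share of its change in bond order that C8-O9 has made, all at the transition state. How do the two forming bonds compare inside each member? O1-C3 at the transition state of the hydrogen member, 2.16 Å, and C8-O9, 2.14 Å, are about the same. C8-O9 at the transition state of the trifluoromethyl member, 2.13 Å, is longer than O1-C3, 1.97 Å. And the place of the saddle point on the path? The transition state is early in both members.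

Both paths end at a six-membered ring, drawn as `[O:5]=[C:8]1[CH:2]=[C:4](c2ccccc2F)[O:1][C@H:3](C(F)(F)F)[O:9]1` and `[O:5]=[C:8]1[CH:2]=[C:4](c2ccccc2F)[O:1][CH2:3][O:9]1`. Across the whole step, the reaction energy in electronic energy between the separate, relaxed molecules of the two sides at ωB97M-V/def2-TZVP//B3LYP-D3(BJ)/def2-SVP in the gas phase for the hydrogen member, -34.3 kcal/mol, is lower than that for the trifluoromethyl member, -32.5 kcal/mol. A second set of barriers comes with the geometries themselves: the barrier in electronic energy above the separated molecules at B3LYP-D3(BJ)/def2-SVP in the gas phase for the trifluoromethyl member, -4.3 kcal/mol, is lower than that for the hydrogen member, -1.1 kcal/mol. And the O1-C3 distance at the transition state, beside the barrier? In this pair the lower barrier in electronic energy above the separated molecules at ωB97M-V/def2-TZVP//B3LYP-D3(BJ)/def2-SVP in the gas phase goes with the shorter O1-C3 distance at the transition state.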